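Exam question: which bonds break in the step `FC(F)(F)OC[C@:1]1([F:3])[N:5]=[N:8]1>>FC(F)(F)OC[C:1][F:3].[N:5]#[N:8]`, and what stands at the reacting atoms?

The step drawn here, read from left to right, is a loss of dinitrogen from a diazirine to a carbene.

The bonds to break are C1-N5 and C1-N8, and no new bond forms between the labelled atoms. Both run from the one carbon of the three-membered ring in the reactant, whose other two ring members are N5 and N8. These two nitrogens share a double bond in the ring and carry no substituent, and N5-N8 is a triple bond in the dinitrogen `N#N`. C1 has four bonds in the reactant: two to the nitrogens, one to F3 and one to a methylene carbon. That methylene carbon is joined to an oxygen, and the oxygen carries a trifluoromethyl group. In the carbene `[F:3][C:1]COC(F)(F)F`, C1 has two bonds, one to F3 and one to the methylene carbon. All three species are drawn without formal charges.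

As its zero a barrier has the reactant at its lowest located minimum; the structures are the gas-phase ones throughout, and a solvent model is laid on them in single-point calculations; barriers are told in electronic energy, at B3LYP-D3(BJ)/def2-SVP. This step's barrier stands at 33.7 kcal/mol in a conductor-like polarizable continuum model of acetonitrile and at 34.7 kcal/mol in the SMD (solvation model based on density) continuum model of acetonitrile, and the shift is +1.0 kcal/mol. Among the steps counted for the class, 105 in all, the median shift of the barrier is +0.6 kcal/mol; eight of ten lie between +0.1 kcal/mol and +1.0 kcal/mol; this step is one of the counted; it lies at the upper edge of that span. When a further step of the class is taken up, to get the barrier in the SMD model of acetonitrile, add 0.6 kcal/mol to the one in the conductor-like model of acetonitrile, the margin being 0.5 kcal/mol, the span's greatest distance from the median; the margin tells how well the one model's barrier can stand in for the other's, nothing on either model's accuracy; more than half of the median shift is margin here (0.5 kcal/mol of 0.6 kcal/mol): the direction carries to a further step, the size much less so. Worked through for this step, 33.7 kcal/mol plus 0.6 kcal/mol equals 34.3 kcal/mol, while the SMD model of acetonitrile gives 34.7 kcal/mol, and that leaves 0.4 kcal/mol, inside the margin; without the 0.6 kcal/mol of the rule the gap is 1.0 kcal/mol.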